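A: The forecaster could see the structures, the bonds that change, the level, the medium and what was asked; it could see no number of the calculation. The step as drawn is `Cc1nc(N)n[c:8]([O-:5])c1N1CCN(c2ccc(C#N)cc2)CC1.[CH3:4][Br:6]>>Cc1nc(N)n[c:8]([O:5][CH3:4])c1N1CCN(c2ccc(C#N)cc2)CC1.[Br-:6]`. A neural network potential, OrbMol v2, did the calculation.

B: What can anyone read off that drawing?

A: The drawing shows an SN2 attack on an alkyl halide by an aryloxide. O5 carries the formal negative charge and is bonded to C8 of a six-membered ring with two ring nitrogens. That ring also bears an amino group and a methyl group. On the ring carbon next to C8 stands a piperazine ring, and its far nitrogen carries a phenyl ring with a cyano group. C4 is the methyl carbon of the bromomethane, bonded to Br6. Between the two sides, O5-C4 forms and C4-Br6 breaks.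

B: And what did the forecaster make of these structures?

A: The forecaster pictured O5 attacking C4 from the side opposite Br6. It reasoned that the charge on O5 would spread into the ring and that the oxygen would behave like a stabilized phenoxide.

B: How did it get from that picture to an energy?

A: The forecaster judged that the electronic energy of the transition state should lie close to that of the separated reactants. It reasoned that joining two molecules at a standard state would cost free energy, mostly as lost translational and rotational entropy. The forecaster concluded that this cost should set the free energy barrier.

B: And the two bonds that change?

A: The forecaster expected O5-C4 at the transition state to be long compared with the finished bond in the product. It expected C4-Br6 to be stretched compared with the bond in the reactant. It guessed a length for each of the two.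

B: How high is the barrier, then?

A: The zero is the separated molecules, the scale gas-phase free energy (Grimme, 1 atm), unless said otherwise. For the step as drawn the calculation gives a barrier of 16.3 kcal/mol. Only one starting conformer was followed. The blind forecast of 11.0 kcal/mol for the barrier came out 5.3 kcal/mol too low.

B: What is the balance between the two sides?

A: For the reaction as drawn there is a reaction energy of 2.9 kcal/mol, between the separate, relaxed molecules of the two sides.

B: What does the saddle point look like around C4?

A: The optimised structure has an angle O5-C4-Br6 of 176° at the transition state.

B: What about the bonds around O5?

A: Bond orders (Wiberg) and charges are from GFN2-xTB. Around O5 the computed structure shows an O5-C4 bond order of 0.34 at the transition state and a C8-O5 bond order of 1.36. For the new bond the calculation has O5-C4 measuring 1.46 Å at the product end of the path, against O5-C4 measuring 2.00 Å at the transition state. The forecast of 2.03 Å for O5-C4 came out 0.03 Å too long, which counts as a hit.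

B: And the bond to the bromine?

A: Here the computed structure carries a C4-Br6 bond order of 0.55. The calculation shows C4-Br6 measuring 1.96 Å at the reactant end of the path, against C4-Br6 measuring 2.40 Å at the transition state. The forecast of 2.32 Å for C4-Br6 came out 0.08 Å too short, which counts as a hit. The potential was trained on ωB97M-V/def2-TZVPD. The uphill reaction energy belongs to the gas phase, where nothing solvates the small halide ion; in a polar solvent such an alkylation as a rule runs downhill.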